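Look at this triene with its two methoxy groups, `CO/[CH:4]=[CH:1]/[CH:8]=[CH:6]\[CH:10]=[C:9](\OC)[CH3:5]`, and you have the start of both paths. One thing is shared from the outset: a hydrogen, H5, moves off the methyl carbon C5, and that carbon is bonded to C9, which also bears a methoxy group.

What else do the paths have in common? In each of them the H5-C5 bond breaks. C5-C9 rises to a double bond, C9-C10 drops to a single bond, C10-C6 rises to a double bond, and C6-C8 drops to a single bond.

So where do they part? You find the fork at the atom that takes up H5. Here is one path, the one-seven hydrogen shift to ZZ-triene, as drawn: `CO/[CH:4]=[CH:1]/[CH:8]=[CH:6]\[CH:10]=[C:9](\OC)[CH3:5]>>CO[CH2:4]/[CH:1]=[CH:8]\[CH:6]=[CH:10]/[C:9](OC)=[CH2:5]`. You can see H5 travel to C4, the carbon that carries the other methoxy group: H5-C4 forms, C8-C1 rises to a double bond, and C1-C4 drops to a single bond. Here is the other path, the one-five hydrogen shift to EZ-triene: `CO/C=C/[CH:8]=[CH:6]\[CH:10]=[C:9](\OC)[CH3:5]>>CO/C=C/[CH2:8]/[CH:6]=[CH:10]\[C:9](OC)=[CH2:5]`. Now H5-C8 forms, and the double bond next to the other methoxy group stays as drawn.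

That leaves you with two open questions. How far have the changing bonds come at each transition state? And how high is each barrier, counted from this one shared reactant?

For the bonds you need a yardstick. Bond orders are Wiberg bond orders in the IAO basis, at B3LYP-D3(BJ)/def2-SVP.

Take the one-seven path. Its saddle point has 1.33 Å for H5-C4 and 1.44 Å for H5-C5 at the transition state of the one-seven hydrogen shift to ZZ-triene path. How far does that take the two bonds? H5-C4 has covered 55% of the way to its product bond order, and H5-C5 has covered 58% of the way to its product bond order.

For the energies, fix the convention. Unless something else is named, an energy here is an electronic energy at ωB97M-V/def2-TZVP on geometries from B3LYP-D3(BJ)/def2-SVP in the gas phase, and a barrier is counted from the reactant at its lowest located minimum. With that settled, this path comes to a barrier on the one-seven hydrogen shift to ZZ-triene path of 31.2 kcal/mol in electronic energy above the reactant at its lowest located minimum at B3LYP-D3(BJ)/def2-SVP in the gas phase.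

Now the one-five path. Here the optimised structure shows 1.40 Å for H5-C8 and 1.48 Å for H5-C5 at the transition state of the one-five hydrogen shift to EZ-triene path. And the progress? H5-C8 has covered 51% of the way to its product bond order, and H5-C5 has covered 55% of the way to its product bond order. The calculation then gives this path a barrier on the one-five hydrogen shift to EZ-triene path of 46.1 kcal/mol in electronic energy above the reactant at its lowest located minimum at B3LYP-D3(BJ)/def2-SVP in the gas phase.

Put the two paths next to each other, and what do you get? The one-seven hydrogen shift to ZZ-triene path is favoured over the one-five hydrogen shift to EZ-triene path, of the paths computed. For the gap itself, going from the one-five hydrogen shift to EZ-triene path to the one-seven hydrogen shift to ZZ-triene path lowers the barrier in electronic energy above the reactant at its lowest located minimum at ωB97M-V/def2-TZVP//B3LYP-D3(BJ)/def2-SVP in the gas phase by 10.8 kcal/mol, from 47.5 kcal/mol to 36.7 kcal/mol.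

What sets the two transition states apart? Begin with H5-C5, the bond both paths break. H5-C5 at the transition state of the one-five hydrogen shift to EZ-triene path, 1.48 Å, is longer than that bond at the transition state of the one-seven hydrogen shift to ZZ-triene path, 1.44 Å. What about the share of its change in bond order? The share of its change in bond order that H5-C5 has made at the transition state of the one-five hydrogen shift to EZ-triene path, 55%, and that at the transition state of the one-seven hydrogen shift to ZZ-triene path, 58%, are about the same.

Does each path move its two bonds to H5 in step? H5-C5 and H5-C4 are about equally far along at the transition state of the one-seven hydrogen shift to ZZ-triene path, and at the transition state of the one-five hydrogen shift to EZ-triene path, H5-C5 and H5-C8 are about equally far along. Where does the transition state stand along each path? The transition state is central in both paths.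

Finally, what do the products come to, set against the reactant? The reaction energy in electronic energy between the separate, relaxed molecules of the two sides at ωB97M-V/def2-TZVP//B3LYP-D3(BJ)/def2-SVP in the gas phase on the one-five hydrogen shift to EZ-triene path, 8.1 kcal/mol, is lower than that on the one-seven hydrogen shift to ZZ-triene path, 10.5 kcal/mol.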